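Look at the ring with me before you think about any energy. The reactant `C[c:8]1[c:2](N)[n:5]o[c:4]1O` is a five-membered ring holding one oxygen and one nitrogen side by side. C4 carries a hydroxyl group and is bonded to the ring oxygen. N5 sits on the other side of that same oxygen. C8 carries the methyl group, and C2 carries the amino group. The product is `C[C:8]1=[C:2](N)[N:5]2O[C:4]21O`.

What has to happen? One new bond, C4-N5, forms across the ring oxygen. That gives a three-membered ring of C4, N5 and the oxygen, joined along one edge to a four-membered ring of C4, N5, C2 and C8. In the drawing of the product the double bond stands between C2 and C8.

Now, what would you say with only these drawings in hand? A forecaster who saw nothing else reasoned that the conjugated ring gives up all its stabilisation and gets nothing back. It reasoned that the amino and hydroxyl groups help the reactant more than the product, and it thought the methyl group a mere spectator. The forecaster argued, mistakenly, that the lone pair on the nitrogen has to leave conjugation to reach C4 (the lone pair on N5 lies in the ring plane, already outside the π system); it also argued that C4 would have to rehybridise. From all this a very costly step was expected. The forecaster judged the product to lie well above the reactant, so the saddle point should look like the product and come late. With no proton shift and no second bond event in sight, it expected a single stage through a single transition state.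

Let us walk the path and see. Two conventions, so that you can read what comes: the level is B3LYP-D3(BJ)/def2-SVP in the gas phase and the energies are given in electronic energy, unless something else is named; a barrier is counted from the minimum at the reactant end of the path. Also, by bond order is meant the Wiberg bond order in the IAO basis, by charge the IAO charge.

Keep your eye on the distance between C4 and N5, starting close to the reactant end of the stretch: at 9% of the stretch of the path in which the bonds change the electronic energy at B3LYP-D3(BJ)/def2-SVP in the gas phase is 75.1 kcal/mol above the minimum at the reactant end of the path, with C4-N5 at 1.94 Å (bond order 0.21).

Where does the saddle point stand on this stretch? In the calculation, the transition state lies at 33% of the stretch of the path in which the bonds change. How high is it? The top of the climb comes out as a 77.9 kcal/mol barrier in electronic energy above the minimum at the reactant end of the path at B3LYP-D3(BJ)/def2-SVP in the gas phase. Single-point energies on the same geometries give a 75.2 kcal/mol barrier in electronic energy above the minimum at the reactant end of the path at ωB97M-V/def2-TZVP//B3LYP-D3(BJ)/def2-SVP in the gas phase. On the height, then: the blind forecast of 65.0 kcal/mol for the barrier in electronic energy above the minimum at the reactant end of the path at B3LYP-D3(BJ)/def2-SVP in the gas phase lies 12.9 kcal/mol under the calculated value.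

And how far has the new bond come by that place? C4-N5 reaches half of its change at 41% of the stretch of the path in which the bonds change. Concerning the position of the saddle point, the blind forecast that the transition state would be late does not hold: judged by how far the bond changes have come, the transition state is central.

Now go on past the top, toward the bicyclic product, and look once again at the same pair of atoms: at 90% of the stretch of the path in which the bonds change the electronic energy at B3LYP-D3(BJ)/def2-SVP in the gas phase is 69.1 kcal/mol above the minimum at the reactant end of the path, with C4-N5 at 1.54 Å (bond order 0.81).

One question is left: how many stages does this path have? The blind forecast that the path would run in one stage holds: the path has a single stage.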